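In the reaction `O=[C:5]=[CH:6]Br.CCC[CH:1]=[O:3]>>CCC[C@@H:1]1[C@@H:6](Br)[C:5](=O)[O:3]1`, a bromine atom and a hydrogen atom sit on C6, the end carbon of bromoketene, `O=[C:5]=[CH:6]Br`. The neighbouring carbon, C5, bears no substituent of its own: it is bonded to C6 and, by a double bond, to an oxygen atom. The second molecule is butanal, `CCC[CH:1]=[O:3]`. Its carbonyl carbon C1 carries a hydrogen atom and a straight propyl chain, and its double bond runs to the carbonyl oxygen O3. Neither the bromine atom nor the propyl chain takes part in the bonds that change, but each stands directly on an atom that does.

In this step, the bromine-bearing carbon C6 joins the aldehyde carbon C1 in a new bond, C6-C1, and the central ketene carbon C5 joins the aldehyde oxygen O3 in a new bond, C5-O3. C6-C5 drops to a single bond, and C1-O3 drops to a single bond.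

The product, `CCC[C@H:1]1[O:3][C:5](=O)[C@@H:6]1Br`, is a cyclic ester with a four-membered ring. Reading round that ring from C1, the atoms are C1, C6, C5 and O3, and O3 is joined again to C1. The propyl chain now stands on C1, beside the hydrogen atom that C1 already carried, and C1 is bonded to the ring oxygen O3. The bromine atom stays on C6 with its hydrogen atom, on the ring carbon next to C5. C5 is now the carbonyl carbon of the ester, with the oxygen atom it brought from bromoketene as its carbonyl oxygen and O3 as its ring oxygen. The propyl chain and the bromine atom thus stand on adjacent ring carbons, and C1 and C6 are both stereocentres in the product as drawn.

36 reactions that we have computed ourselves make up a card of this reaction's class: each, as drawn, a [2+2] cycloaddition of a ketene with a carbonyl compound to a beta-lactone, each with a path that joins its two ends; all of them pair a monosubstituted ketene with an aliphatic aldehyde, and vary in the group on the ketene's end carbon and in the group that bears the formyl group. A barrier counts from the separated molecules; all energies are electronic, at ωB97M-V/def2-TZVP//B3LYP-D3(BJ)/def2-SVP in the gas phase. The card's median barrier is 17.1 kcal/mol, and eight of ten of its barriers lie between 11.7 kcal/mol and 22.3 kcal/mol. The card's test on itself: each member is left out in turn and given the median of the others; the mean absolute error is 3.3 kcal/mol, and 44% of the estimates lie within two kcal/mol. For this reaction the estimate, the median of the other members, is 17.0 kcal/mol. The calculation gives a barrier of 18.7 kcal/mol. That lies inside the span of the card's middle eight tenths. The estimate came out 1.7 kcal/mol too low, a miss smaller than the card's mean error of 3.3 kcal/mol. At the saddle point, for C6-C1 eight of ten of the card's reactions have 2.17 Å to 2.48 Å, the card estimates 2.29 Å, and the calculation gives 2.42 Å; for C5-O3 eight of ten of the card's reactions have 1.66 Å to 1.99 Å, the card estimates 1.88 Å, and the calculation gives 1.67 Å. As judged by how far its bonds have changed, the saddle point is early.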